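A: Start at the reactant end, with the intact ring `O=[S@:2]1[CH2:6][CH:8]=[CH:3][C@H:5](c2ccoc2)[O:1]1`. Six atoms close it: O1, S2, C6, C8, C3 and C5. S2 is bonded to O1 and to C6, and it also carries an exocyclic oxygen. C5 bears the furan ring. The double bond of the ring joins C8 and C3.

B: And the two carbons next to the heteroatoms?

A: C6 is a methylene carbon between S2 and C8. C5 is a carbon with one hydrogen, between O1 and C3.

B: What does the step make of this ring?

A: Drawn in full, the step is `O=[S@:2]1[CH2:6][CH:8]=[CH:3][C@H:5](c2ccoc2)[O:1]1>>O=[S:2]=[O:1].c1cc(/[CH:5]=[CH:3]\[CH:8]=[CH2:6])co1`. The step drawn here, read from left to right, is a retro-hetero-Diels-Alder loss of sulfur dioxide from a sultine to a diene.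

B: The products are then `O=S=O` and the diene `C=C/C=C\c1ccoc1`. Which bonds have to go?

A: Two bonds break, C6-S2 and C5-O1. The ring opens at both, and the chain C6, C8, C3, C5 leaves as the diene, with the furan ring still on C5. O1 stays on S2.

B: And the bonds that remain?

A: In the drawing, C6-C8 rises to a double bond and C3-C5 rises to a double bond, while C8-C3 drops to a single bond. O1-S2 gains double-bond character.

B: What conventions do we use on the path?

A: What follows is electronic energy at B3LYP-D3(BJ)/def2-SVP in the gas phase wherever nothing else is named, with each barrier counted from the minimum at the reactant end of the path. The transition state computed for this step is the endo one. Bond orders are Wiberg bond orders in the IAO basis.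

B: Where does the transition state lie?

A: The transition state comes at 44% of the stretch of the path in which the bonds change.

B: How long are C6-S2 and C5-O1 around there, and what energy does that point carry?

A: 44% into the stretch of the path in which the bonds change, the electronic energy at B3LYP-D3(BJ)/def2-SVP in the gas phase stands at 19.7 kcal/mol above the minimum at the reactant end of the path; C6-S2 is 2.20 Å long (bond order 0.45), C5-O1 is 2.01 Å long (0.36).

B: How high is the barrier?

A: The calculation gives a barrier in electronic energy above the minimum at the reactant end of the path at B3LYP-D3(BJ)/def2-SVP in the gas phase that comes to 19.7 kcal/mol. Beside it stands a barrier in electronic energy above the minimum at the reactant end of the path at ωB97M-V/def2-TZVP//B3LYP-D3(BJ)/def2-SVP in the gas phase that comes to 25.9 kcal/mol.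

B: How far have the two breaking bonds changed at the transition state?

A: The two breaking bonds have made 55% of their change in bond order at the transition state, on average: by that measure (under 40% early, over 60% late) it is central; where it lies on the way, in per cent of the stretch, is another measure. Along the path the bonds change in one stage.

B: Stay on C6-S2 and C5-O1 and go toward the close of the stretch. How long are they there?

A: 97% into the stretch of the path in which the bonds change, the electronic energy at B3LYP-D3(BJ)/def2-SVP in the gas phase stands at 10.0 kcal/mol above the minimum at the reactant end of the path; C6-S2 is 2.71 Å long (bond order 0.10), C5-O1 is 2.61 Å long (0.04). The point at 97% of that stretch is not the path's end: its energy stands 2.8 kcal/mol above the minimum at the product end of the path. The step as a whole carries a reaction energy in electronic energy between the minima at the two ends of the path at B3LYP-D3(BJ)/def2-SVP in the gas phase that comes to 7.2 kcal/mol.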